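Notes to self on what "the barrier" means for one substitution step. Start from the drawing: `O[O-:6].C=C[CH2:7][Br:3]>>C=C[CH2:7][O:6]O.[Br-:3]`. The anion `[O-:6]O` carries its formal negative charge on O6, and O6 is bonded to a second oxygen that bears a hydrogen. In `C=C[CH2:7][Br:3]`, C7 is a methylene carbon holding Br3, and its other neighbour is a vinyl group. O6-C7 forms and C7-Br3 breaks, giving `C=CCOO` and free `[Br-]`.

Before any number, the blind reasoning. The forecaster reasoned that the vinyl group next to C7 should stabilise the five-coordinate carbon at the transition state. It reasoned that the neighbouring oxygen with its lone pairs should make O6 unusually reactive toward carbon. Bromide was expected to leave readily. The forecaster thought that the polar medium would stabilise the reactant anion, so that a real barrier would remain above the separated species. For the reaction energy, the forecaster argued that a stronger bond to carbon would replace a weaker one, and that the charge would move onto a large anion that the medium should solvate well.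

Convention for everything below: the level is ωB97M-V/def2-TZVP//B3LYP-D3(BJ)/ma-def2-SVP (with p functions on hydrogen) in a conductor-like polarizable continuum model of acetonitrile and the energies are given in electronic energy, unless something else is named; a barrier is counted from the separated molecules; the geometries were optimised in that medium too. For this saddle point I get a barrier of 1.2 kcal/mol in electronic energy above the separated molecules at ωB97M-V/def2-TZVP//B3LYP-D3(BJ)/ma-def2-SVP (with p functions on hydrogen) in a conductor-like polarizable continuum model of acetonitrile. On the height of the climb, the blind forecast of 11.0 kcal/mol for the barrier in electronic energy above the separated molecules at ωB97M-V/def2-TZVP//B3LYP-D3(BJ)/ma-def2-SVP (with p functions on hydrogen) in a conductor-like polarizable continuum model of acetonitrile came out 9.8 kcal/mol too high. Across the whole step the calculation finds a reaction energy of -49.5 kcal/mol in electronic energy between the separate, relaxed molecules of the two sides at ωB97M-V/def2-TZVP//B3LYP-D3(BJ)/ma-def2-SVP (with p functions on hydrogen) in a conductor-like polarizable continuum model of acetonitrile. The blind forecast of -28.0 kcal/mol for the reaction energy in electronic energy between the separate, relaxed molecules of the two sides at ωB97M-V/def2-TZVP//B3LYP-D3(BJ)/ma-def2-SVP (with p functions on hydrogen) in a conductor-like polarizable continuum model of acetonitrile came out 21.5 kcal/mol too high.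

Now the same geometries under other functionals and basis sets: with the saddle point and the minima on both sides kept as optimised at B3LYP-D3(BJ)/ma-def2-SVP (with p functions on hydrogen), the barrier in electronic energy above the separated molecules in a conductor-like polarizable continuum model of acetonitrile comes to -0.2 kcal/mol at B3LYP-D3(BJ)/ma-def2-SVP (with p functions on hydrogen), -2.9 kcal/mol at B3LYP-D3(BJ)/def2-TZVP, 1.1 kcal/mol at M06-2X/def2-TZVP, 2.0 kcal/mol at ωB97X-D/def2-TZVP and 1.2 kcal/mol at ωB97M-V/def2-TZVP.

Then the medium, one continuum at a time. For the medium of the geometries, going from the gas phase to a conductor-like polarizable continuum model of acetonitrile at B3LYP-D3(BJ)/ma-def2-SVP (with p functions on hydrogen), both on the geometries optimised in a conductor-like polarizable continuum model of acetonitrile, in electronic energy, raises the barrier, counted from the separated molecules, by 24.6 kcal/mol. With the chlorinated solvent, going from the gas phase to a conductor-like polarizable continuum model of dichloromethane at B3LYP-D3(BJ)/ma-def2-SVP (with p functions on hydrogen), both on the geometries optimised in a conductor-like polarizable continuum model of acetonitrile, in electronic energy, raises the barrier, counted from the separated molecules, by 22.6 kcal/mol. For the aqueous continuum, going from the gas phase to a conductor-like polarizable continuum model of water at B3LYP-D3(BJ)/ma-def2-SVP (with p functions on hydrogen), both on the geometries optimised in a conductor-like polarizable continuum model of acetonitrile, in electronic energy, raises the barrier, counted from the separated molecules, by 24.9 kcal/mol.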